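The drawn reaction joins a ketene to a ketone: `C[C:1](=[O:6])[CH:2]=[C:9]=[O:5].C1C[C:7](=[O:3])CCO1>>C[C:1]1=[CH:2][C:9](=[O:5])[O:3][C:7]2(CCOCC2)[O:6]1`. A methyl group sits on C1 here, and C1 is bonded to O6 and to C2. The chloro member, `[O:5]=[C:9]=[CH:2][C:1](=[O:6])Cl`, carries a chlorine on C1 in its place. The ketone `[O:3]=[C:7]1CCOCC1` is the same in both. Two bonds form, O6-C7 and C9-O3. The group that varies therefore stands on the neighbour of O6, and two atoms further from C9.

What should this change do to the barrier? From the structures one would expect the ketene carbon C9 to be the electrophilic site under attack by O3. The forecaster reasoned that the methyl group would donate into the carbonyl at C1 and make C9 less electrophilic. The forecaster thought that the chloro group would pull electron density out of the chain and sharpen the electrophilicity of C9. It reasoned that the starting ketene would be less stabilised with chlorine on C1. The forecaster expected the chloro member to have the lower barrier. The forecaster guessed a size for the gap as well.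

Barriers are counted from the separated molecules; unless something else is named they are given in electronic energy, in the gas phase, at ωB97M-V/def2-TZVP//B3LYP-D3(BJ)/def2-SVP. On the order of the two members: the blind forecast that the chloro member would have the lower barrier holds: the barrier in electronic energy above the separated molecules at ωB97M-V/def2-TZVP//B3LYP-D3(BJ)/def2-SVP in the gas phase for the chloro member, 0.6 kcal/mol, is lower than that for the methyl member, 1.7 kcal/mol. As for the size of the gap, the blind forecast of 2.5 kcal/mol for the gap by which the chloro member would lie below the other, both barriers taken in electronic energy above the separated molecules at ωB97M-V/def2-TZVP//B3LYP-D3(BJ)/def2-SVP in the gas phase, came out 1.4 kcal/mol too large, which counts as a hit.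

What does the calculation give for the change at C1? For this one substitution, the barrier in electronic energy above the separated molecules at ωB97M-V/def2-TZVP//B3LYP-D3(BJ)/def2-SVP in the gas phase of the chloro member lies 1.1 kcal/mol below that of the methyl member. The barrier in electronic energy above the separated molecules at B3LYP-D3(BJ)/def2-SVP in the gas phase for the methyl member, -4.5 kcal/mol, and that for the chloro member, -4.2 kcal/mol, are about the same.

What differs at the two transition states? The charges are IAO charges and the bond orders are of Wiberg's kind, in the IAO basis, at B3LYP-D3(BJ)/def2-SVP. C1 carries O6. The bond to ask about next is O6-C7. The two members are about the same in the share of its change in bond order that O6-C7 has made, the charge on C9 and the charge on C7, all at the transition state.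

The other new bond is C9-O3. For this bond, the share of its change in bond order that C9-O3 has made at the transition state of the chloro member, 47%, is larger than that at the transition state of the methyl member, 35%. Within the chloro member, C9-O3 is further along than O6-C7 at the transition state of the chloro member. Along the whole path, the transition state is early in both members.

What do the two oxygens that take new bonds carry? At O6, the charge on O6 at the transition state of the chloro member, -0.45 e, is more positive than that at the transition state of the methyl member, -0.48 e. At O3, the charge on O3 at the transition state of the methyl member, -0.36 e, is more negative than that at the transition state of the chloro member, -0.32 e.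

Where does the step end? The products are `C[C:1]1=[CH:2][C:9](=[O:5])[O:3][C:7]2(CCOCC2)[O:6]1` and `[O:5]=[C:9]1[CH:2]=[C:1](Cl)[O:6][C:7]2(CCOCC2)[O:3]1`, and C1-C2 rises to a double bond in each, while C1-O6, C2-C9 and C7-O3 drop to single bonds. For these two endpoints, the reaction energy in electronic energy between the separate, relaxed molecules of the two sides at ωB97M-V/def2-TZVP//B3LYP-D3(BJ)/def2-SVP in the gas phase for the methyl member, -36.2 kcal/mol, is lower than that for the chloro member, -21.7 kcal/mol.

Does the progress of C9-O3 go along with the barrier here?

In this pair the lower barrier in electronic energy above the separated molecules at ωB97M-V/def2-TZVP//B3LYP-D3(BJ)/def2-SVP in the gas phase goes with the larger share of its change in bond order that C9-O3 has made at the transition state.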